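Look at the alkene `C/[CH:2]=[CH:4]\Cl`: C2 carries a methyl group, C4 carries a chlorine atom, and the two carbons are joined by a double bond. Now look at the peracid `N#Cc1cccc([C:10](=[O:6])[O:9][OH:1])c1`. O1 is the end oxygen of the peroxy group, bonded to H1 and to O9; O9 is bonded to C10, C10 is double-bonded to O6, and C10 stands on a benzene ring that also carries a cyano group.

Here is the whole step: `C/[CH:2]=[CH:4]\Cl.N#Cc1cccc([C:10](=[O:6])[O:9][OH:1])c1>>C[C@H:2]1[C@@H:4](Cl)[O:1]1.N#Cc1cccc([C:10]([OH:6])=[O:9])c1`. The step drawn here, read from left to right, is an epoxidation of an alkene by a peracid (the Prilezhaev reaction).

What has to change? C2-O1 forms and C4-O1 forms. O1-O9 breaks and O1-H1 breaks, while H1-O6 forms. In the drawing, C2-C4 drops to a single bond, O9-C10 rises to a double bond, and C10-O6 drops to a single bond.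

Now for the questions you should put to this step. How high is its barrier? Is that one number, or several? What happens to it when you change the kind of energy, the method, or the medium?

Start with the plain number. Unless something else is named, barriers are counted from the separated molecules and given in electronic energy, in the gas phase, at ωB97M-V/def2-TZVP//B3LYP-D3(BJ)/def2-SVP. The calculation gives the step a barrier of 23.6 kcal/mol at ωB97M-V/def2-TZVP//B3LYP-D3(BJ)/def2-SVP in the gas phase, in electronic energy, above the separated molecules.

Now climb the ladder of energies. Next comes zero-point energy, and the saddle point stands at a barrier of 23.5 kcal/mol at ωB97M-V/def2-TZVP//B3LYP-D3(BJ)/def2-SVP in the gas phase, in electronic energy with zero-point energy, above the separated molecules. Then comes enthalpy. The enthalpy of activation is the difference in enthalpy between the saddle point and the starting molecules. For this step the calculation has a barrier of 23.5 kcal/mol at ωB97M-V/def2-TZVP//B3LYP-D3(BJ)/def2-SVP in the gas phase, in enthalpy, above the separated molecules.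

Go on to free energy, and you reach a barrier of 34.9 kcal/mol at ωB97M-V/def2-TZVP//B3LYP-D3(BJ)/def2-SVP in the gas phase, in free energy (harmonic, 1 atm), above the separated molecules. What does that move amount to at the level of the geometry? At B3LYP-D3(BJ)/def2-SVP in the gas phase, free energy (harmonic, 1 atm) in place of electronic energy raises the barrier, counted from the separated molecules, by 11.3 kcal/mol. Switch the standard state and you have a barrier of 33.0 kcal/mol at ωB97M-V/def2-TZVP//B3LYP-D3(BJ)/def2-SVP in the gas phase, in free energy (harmonic, 1 M), above the separated molecules. The low modes come next, with a barrier of 36.5 kcal/mol at ωB97M-V/def2-TZVP//B3LYP-D3(BJ)/def2-SVP in the gas phase, in free energy (low modes after Grimme, 1 atm), above the separated molecules. Switch the standard state once more, and the ladder ends at a barrier of 34.6 kcal/mol at ωB97M-V/def2-TZVP//B3LYP-D3(BJ)/def2-SVP in the gas phase, in free energy (low modes after Grimme, 1 M), above the separated molecules.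

Now go back to electronic energy, keep the geometries, and swap the method. Keeping the structures of the saddle point and of the minima on both sides as B3LYP-D3(BJ)/def2-SVP gave them, the barrier in electronic energy above the separated molecules in the gas phase is 11.8 kcal/mol at B3LYP-D3(BJ)/def2-SVP, 25.6 kcal/mol at M06-2X/6-311+G(d,p), 15.5 kcal/mol at PBE0-D3(BJ)/def2-SVP, 22.3 kcal/mol at ωB97X-D/def2-SVP and 23.6 kcal/mol at ωB97M-V/def2-TZVP. How does each method stand against the one that made the geometries? Take them one at a time. With B3LYP-D3(BJ)/def2-SVP as the reference, M06-2X/6-311+G(d,p)//B3LYP-D3(BJ)/def2-SVP gives a barrier, counted from the separated molecules, that is 13.8 kcal/mol higher, in electronic energy in the gas phase. For the next method, with B3LYP-D3(BJ)/def2-SVP as the reference, PBE0-D3(BJ)/def2-SVP//B3LYP-D3(BJ)/def2-SVP gives a barrier, counted from the separated molecules, that is 3.7 kcal/mol higher, in electronic energy in the gas phase. And for the third, with B3LYP-D3(BJ)/def2-SVP as the reference, ωB97X-D/def2-SVP//B3LYP-D3(BJ)/def2-SVP gives a barrier, counted from the separated molecules, that is 10.5 kcal/mol higher, in electronic energy in the gas phase.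

What about the medium? There are two solvents here, each with two continuum models. Take the first solvent: the barrier, counted from the separated molecules, falls by 1.5 kcal/mol on the way from the gas phase into a conductor-like polarizable continuum model of acetonitrile, at B3LYP-D3(BJ)/def2-SVP, in electronic energy. With its second model, the barrier, counted from the separated molecules, moves by 0.7 kcal/mol on the way from the gas phase into the SMD (solvation model based on density) continuum model of acetonitrile, at B3LYP-D3(BJ)/def2-SVP, in electronic energy: the two values count as about the same. Now the other solvent: the barrier, counted from the separated molecules, moves by 0.7 kcal/mol on the way from the gas phase into a conductor-like polarizable continuum model of toluene, at B3LYP-D3(BJ)/def2-SVP, in electronic energy: the two values count as about the same. With its second model, the barrier, counted from the separated molecules, moves by 0.1 kcal/mol on the way from the gas phase into the SMD (solvation model based on density) continuum model of toluene, at B3LYP-D3(BJ)/def2-SVP, in electronic energy: the two values count as about the same.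

And where does the step lead? The step shows a -56.9 kcal/mol reaction energy at B3LYP-D3(BJ)/def2-SVP in the gas phase, in electronic energy, between the minima at the two ends of the path. It also shows a -57.3 kcal/mol reaction energy at ωB97M-V/def2-TZVP//B3LYP-D3(BJ)/def2-SVP in the gas phase, in electronic energy, between the minima at the two ends of the path.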